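A: The difluoromethyl member as drawn is `CO[B:4](OC)[C@@H:2]1[CH:7]=[CH:6][CH:8]=[C:1]1C(F)F>>CO[B:4](OC)[C@H:7]1[CH:2]=[C:1](C(F)F)[CH:8]=[CH:6]1`. Boron, carrying two methoxy groups, sits on C2 of the five-membered ring, and the difluoromethyl group sits on the neighbouring C1. The other member, `CO[B:4](OC)[C@H:2]1[CH:7]=[CH:6][CH:8]=[C:1]1c1ccncc1`, has a 4-pyridyl group in that place on C1.

B: Which bonds change?

A: B4-C7 forms and B4-C2 breaks, so boron moves from C2 to its neighbour C7. C2-C1 rises to a double bond and C8-C1 drops to a single bond, while C6-C8 rises to a double bond and C7-C6 drops to a single bond.

B: The varied group then sits on C1, beside C2, and C1 holds no bond to boron at either end. What would one expect from the structures?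

A: The forecaster pictured a transition state with boron bridging C2 and C7 and partial negative charge spread over the ring carbons. It mistook C1 for the central carbon of that charged array, though the central one is C8 and C1 lies next to the bridged C2. It argued that the 4-pyridyl group could draw charge from C1 by conjugation. It thought that the difluoromethyl group would withdraw charge only inductively. The forecaster expected the 4-pyridyl member to have the lower barrier, but it reasoned that conjugation in the reactant would damp the gap.

B: And the calculation?

A: Unless something else is named, an energy here is an electronic energy at ωB97M-V/def2-TZVP on geometries from B3LYP-D3(BJ)/def2-SVP in the gas phase, and a barrier is counted from the reactant at its lowest located minimum. The blind forecast that the 4-pyridyl member would have the lower barrier holds: the barrier in electronic energy above the reactant at its lowest located minimum at ωB97M-V/def2-TZVP//B3LYP-D3(BJ)/def2-SVP in the gas phase for the difluoromethyl member, 16.4 kcal/mol, is higher than that for the 4-pyridyl member, 14.4 kcal/mol. As for the size of the difference, the blind forecast of 1.5 kcal/mol for the gap by which the 4-pyridyl member would lie below the other, both barriers taken in electronic energy above the reactant at its lowest located minimum at ωB97M-V/def2-TZVP//B3LYP-D3(BJ)/def2-SVP in the gas phase, came out 0.5 kcal/mol too small, which counts as a hit.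

B: Stated from one member to the other?

A: In the calculation, the barrier in electronic energy above the reactant at its lowest located minimum at ωB97M-V/def2-TZVP//B3LYP-D3(BJ)/def2-SVP in the gas phase of the difluoromethyl member lies 2.0 kcal/mol above that of the 4-pyridyl member.

B: Now the transition states. The group stands beside C2. What does B4-C2 look like at the saddle point?

A: By bond order is meant the Wiberg bond order in the IAO basis, by charge the IAO charge, at B3LYP-D3(BJ)/def2-SVP. The two members are about the same in the B4-C2 distance, the charge on B4, the charge on C2 and the charge on C7, all at the transition state.

B: That leaves the forming bond, B4-C7.

A: B4-C7 at the transition state of the 4-pyridyl member, 1.80 Å, is shorter than that bond at the transition state of the difluoromethyl member, 1.84 Å.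

B: And the two boron-carbon bonds of each member, side by side?

A: Within each member, B4-C7 at the transition state of the 4-pyridyl member, 1.80 Å, and B4-C2, 1.83 Å, are about the same, and B4-C7 at the transition state of the difluoromethyl member, 1.84 Å, and B4-C2, 1.81 Å, are about the same. The transition state is central in both members.

B: Where does the step end?

A: The reaction energy in electronic energy between the reactant and the product, each at its lowest located minimum at ωB97M-V/def2-TZVP//B3LYP-D3(BJ)/def2-SVP in the gas phase for the 4-pyridyl member, 2.4 kcal/mol, and that for the difluoromethyl member, 1.7 kcal/mol, are about the same.

B: How do the barriers stand at the level of the geometries?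

A: On that footing, the barrier in electronic energy above the reactant at its lowest located minimum at B3LYP-D3(BJ)/def2-SVP in the gas phase for the difluoromethyl member, 17.2 kcal/mol, is higher than that for the 4-pyridyl member, 14.8 kcal/mol.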